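Question: which of its two carbon bridges can the oxygen-bridged bicycle `N#C[C:7]1=[C:9](c2cccc(Cl)c2)[C@H:1]2O[C@@H:5]1[CH:8]=[CH:6]2` lose in a cycloreversion, and what barrier does each loss have?

In the drawn structure, the bridgeheads C1 and C5 are each bonded to the ring oxygen and to two bridge carbons: C1 to C6 and C9, C5 to C7 and C8. One bridge, C6 and C8, carries hydrogens alone and has a double bond between its carbons. The other bridge, C7 and C9, also has a double bond. C7 bears the cyano group and C9 bears the chloroaryl ring.

The fork lies in which pair of bridgehead bonds goes. In `N#C[C:7]1=[C:9](c2cccc(Cl)c2)[C@H:1]2O[C@@H:5]1[CH:8]=[CH:6]2>>N#C[c:7]1[c:9](-c2cccc(Cl)c2)[cH:1]o[cH:5]1.[CH:6]#[CH:8]`, C1-C6 and C5-C8 break: the bare bridge leaves as `C#C`, and the substituted carbons stay in the ring of `N#Cc1cocc1-c1cccc(Cl)c1`. In `N#C[C:7]1=[C:9](c2cccc(Cl)c2)[C@@H:1]2O[C@H:5]1[CH:8]=[CH:6]2>>N#C[C:7]#[C:9]c1cccc(Cl)c1.o1[cH:1][cH:6][cH:8][cH:5]1`, C1-C9 and C5-C7 break: the substituted bridge leaves as `N#CC#Cc1cccc(Cl)c1`, and the bare carbons stay in `[cH:8]1[cH:6][cH:1]o[cH:5]1`. The bicycles drawn for these paths are mirror images, and either enantiomer can take either path. In both paths the ring oxygen stays bonded to C1 and C5. Each product that keeps the oxygen has a five-membered ring. These two routes are called here the bare-bridge path and the substituted-bridge path.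

The forecaster reasoned that this cycloreversion would be the reverse of a facile cycloaddition of furan with an activated alkyne. The forecaster thought that the cyano group and the aryl ring would conjugate with the developing triple bond and assist the departure of their bridge. The forecaster argued that the bare bridge would leave with no comparable assistance. The forecaster expected that the barrier for expelling the substituted bridge would lie clearly below the barrier for expelling the bare bridge.

For the energies, barriers are counted from the reactant at its lowest located minimum; unless something else is named they are given in electronic energy, in the gas phase, at ωB97M-V/def2-TZVP//B3LYP-D3(BJ)/def2-SVP. On the order of the two barriers, the blind forecast that the loss of more substituted bridge path would have the lower barrier holds: the barrier in electronic energy above the reactant at its lowest located minimum at ωB97M-V/def2-TZVP//B3LYP-D3(BJ)/def2-SVP in the gas phase on the loss of more substituted bridge path, 39.7 kcal/mol, is lower than that on the loss of less substituted bridge path, 43.3 kcal/mol. The blind forecast of 6.0 kcal/mol for the gap by which the loss of more substituted bridge path would lie below the other, both barriers taken in electronic energy above the reactant at its lowest located minimum at ωB97M-V/def2-TZVP//B3LYP-D3(BJ)/def2-SVP in the gas phase, came out 2.4 kcal/mol too large.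

In the calculation, the loss of more substituted bridge path is favoured over the loss of less substituted bridge path, of the paths computed, and the barrier in electronic energy above the reactant at its lowest located minimum at ωB97M-V/def2-TZVP//B3LYP-D3(BJ)/def2-SVP in the gas phase of the loss of more substituted bridge path lies 3.6 kcal/mol below that of the loss of less substituted bridge path.

How do the two transition states compare? For that question, bond orders are Wiberg bond orders in the IAO basis and charges are IAO charges, at B3LYP-D3(BJ)/def2-SVP. Two bonds break on each path. The first thing to read at each transition state is how far each pair has come. Starting with the bare bridge, C1-C6 stands at 62% of its change in bond order at the transition state of the loss of less substituted bridge path, and C5-C8 stands at 60% of its change in bond order. C1-C6 and C5-C8 are about equally far along at the transition state of the loss of less substituted bridge path. Turning to the other path, C1-C9 stands at 54% of its change in bond order at the transition state of the loss of more substituted bridge path, and C5-C7 stands at 66% of its change in bond order. The transition state is late in both paths.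

Charges are the next thing to read, beginning at the two atoms that keep the oxygen. At the bridgeheads, the two paths are about the same in the charge on C1 and the charge on C5, all at the transition state. The contrast lies on the departing carbons. The two carbons leaving on the bare-bridge path show a charge of -0.21 e on C8 at the transition state of the loss of less substituted bridge path and a charge of -0.21 e on C6. The two carbons leaving on the substituted-bridge path show a charge of -0.12 e on C7 at the transition state of the loss of more substituted bridge path and a charge of -0.01 e on C9.

Now the two ends of each reaction, the bicycle on one side and its two separated products on the other. The reaction energy in electronic energy between the separate, relaxed molecules of the two sides at ωB97M-V/def2-TZVP//B3LYP-D3(BJ)/def2-SVP in the gas phase on the loss of more substituted bridge path, 18.1 kcal/mol, is lower than that on the loss of less substituted bridge path, 19.3 kcal/mol.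

The geometry calculation has its own pair of barriers: the barrier in electronic energy above the reactant at its lowest located minimum at B3LYP-D3(BJ)/def2-SVP in the gas phase on the loss of less substituted bridge path, 39.6 kcal/mol, is higher than that on the loss of more substituted bridge path, 32.8 kcal/mol.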